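How far has each of the five forming and breaking bonds come at the saddle point when `O=CCC1CC1` falls apart into cyclopropane and ketene? The labelled reaction is `O=[CH:9][CH2:6][CH:8]1CC1>>C1C[CH2:8]1.O=[C:9]=[CH2:6]`. In the reactant the methylene carbon C6 stands between the aldehyde carbon C9 and the ring carbon C8. The computed reaction involves two hydrogen shifts and one carbon-carbon cleavage. H6 is bonded to C6 in the reactant and to C8 in the product, so C6-H6 breaks and C8-H6 forms. H9 is the aldehyde hydrogen in the reactant and sits on C6 in the product, so C9-H9 breaks and C6-H9 forms. C6-C8 breaks, which detaches the three-membered ring from the two-carbon carbonyl fragment. C9-C6, drawn single in the reactant, rises to a double bond in the product. What do the distances show at the saddle point, and do the two hydrogen shifts stand at like shares of their change?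

The energies at B97-D3/def2-mSVP are enthalpies in the gas phase, each side as the set optimised it, the molecules of a side together as one complex: the energies and the saddle point come from the data set of Grambow, Pattanaik and Green, which checked that the motion of the imaginary mode fits the bonds that change and reports no path followed down from the saddle point. Ours, at B3LYP-D3(BJ)/def2-SVP on the set's geometries, are the bond orders (Wiberg, IAO basis), the IAO charges and any energy named at that level.

The optimised saddle point has 1.16 Å for C8-H6 and 1.84 Å for C6-H9 and 1.49 Å for C6-H6 and 1.17 Å for C9-H9 and 2.43 Å for C6-C8 at the transition state. For reference, the reactant shows C6-C8 measuring 1.51 Å in the reactant and C6-H6 measuring 1.10 Å. The bond orders turn these distances into shares of change. For the shift of H6, C6-H6 has made 73% of its change in bond order at the transition state, and C8-H6 has made 72% of its change in bond order. For the ring's detachment, C6-C8 has made 79% of its change in bond order. For the shift of H9, C9-H9 has made 19% of its change in bond order, and C6-H9 has made 14% of its change in bond order. Comparing the two shifts, at the transition state, C6-H6 is further along than C9-H9, and at the transition state, C8-H6 is further along than C6-H9. The carbon-carbon bond of the emerging ketene has a bond order of 1.42 for C9-C6 at the transition state. The unevenness is expressed by a synchronicity of 0.66 at the transition state. Over the whole set, on average the several forming and breaking bonds stand at 51% of their change in bond order at the transition state, and this is a central transition state. How high is the climb? The calculation finds a barrier of 79.3 kcal/mol above the reactant. The two sides differ by a 14.6 kcal/mol reaction energy. The way back has a reverse barrier of 64.7 kcal/mol above the products' complex.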